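Note to self, bonds to make and break in `CO/[C:9]([CH:3]=[CH2:7])=[CH:5]\COC/[CH:2]=[CH:4]/Cl>>CO[C:9]1=[CH:3][CH2:7][C@@H:4](Cl)[C@@H:2]2COC[C@@H:5]12`: two bonds form, C7-C4 and C5-C2, and none breaks outright. The double bonds shift instead: C7-C3, C9-C5 and C4-C2 each drop to a single bond, and C3-C9 rises to a double bond. Reading the drawing, C9 carries the methoxy group and C4 carries the chlorine. A chain of methylene, oxygen and methylene ties C5 to C2, so the product has a six-membered carbon ring fused to a five-membered ring holding the oxygen. The step drawn here, read from left to right, is an intramolecular Diels-Alder reaction.

The saddle point and the minima on both sides were optimised at B3LYP-D3(BJ)/def2-SVP in the gas phase, and the optimised saddle point has a trans ring fusion. Every other level here is a single point on those geometries. Open questions: how high is the barrier at each level, what does each level give for the whole step, and how far does each barrier sit from the one at the geometry's own level?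

The setting, unless another is named: electronic energy, B3LYP-D3(BJ)/def2-SVP, the gas phase, with a barrier measured from the reactant at its lowest located minimum. On that footing the calculation has a 22.8 kcal/mol barrier above the reactant at its lowest located minimum, in electronic energy at B3LYP-D3(BJ)/def2-SVP in the gas phase. Start the single points with the one that keeps the basis set and leaves out the dispersion term: it carries a 28.3 kcal/mol barrier above the reactant at its lowest located minimum, in electronic energy at B3LYP/def2-SVP//B3LYP-D3(BJ)/def2-SVP in the gas phase. Another functional on another basis set gives a 27.7 kcal/mol barrier above the reactant at its lowest located minimum, in electronic energy at M06-2X/def2-TZVP//B3LYP-D3(BJ)/def2-SVP in the gas phase. The last two levels share a functional and differ in basis set. One of the pair has a 27.9 kcal/mol barrier above the reactant at its lowest located minimum, in electronic energy at ωB97X-D/6-311+G(d,p)//B3LYP-D3(BJ)/def2-SVP in the gas phase. The other carries a 28.9 kcal/mol barrier above the reactant at its lowest located minimum, in electronic energy at ωB97X-D/def2-TZVP//B3LYP-D3(BJ)/def2-SVP in the gas phase.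

Now the whole step, reactant to product, in the same sequence. The geometry's own level opens with a -39.9 kcal/mol reaction energy between the reactant and the product, each at its lowest located minimum, in electronic energy at B3LYP-D3(BJ)/def2-SVP in the gas phase. Its partner on the same basis set has a -36.5 kcal/mol reaction energy between the reactant and the product, each at its lowest located minimum, in electronic energy at B3LYP/def2-SVP//B3LYP-D3(BJ)/def2-SVP in the gas phase. Next comes a -40.1 kcal/mol reaction energy between the reactant and the product, each at its lowest located minimum, in electronic energy at M06-2X/def2-TZVP//B3LYP-D3(BJ)/def2-SVP in the gas phase. The pair sharing a functional closes the sequence with a -44.2 kcal/mol reaction energy between the reactant and the product, each at its lowest located minimum, in electronic energy at ωB97X-D/6-311+G(d,p)//B3LYP-D3(BJ)/def2-SVP in the gas phase and a -42.6 kcal/mol reaction energy between the reactant and the product, each at its lowest located minimum, in electronic energy at ωB97X-D/def2-TZVP//B3LYP-D3(BJ)/def2-SVP in the gas phase.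

Back to the barrier, and to the distance of each level from the geometry's own. The dispersion term gets its own line: at B3LYP-D3(BJ)/def2-SVP, in electronic energy, the D3(BJ) dispersion term lowers the barrier, counted from the reactant at its lowest located minimum, by 5.5 kcal/mol. The other three levels each stand against that same reference. With B3LYP-D3(BJ)/def2-SVP as the reference, M06-2X/def2-TZVP//B3LYP-D3(BJ)/def2-SVP gives a barrier, counted from the reactant at its lowest located minimum, that is 4.9 kcal/mol higher, in electronic energy in the gas phase. With B3LYP-D3(BJ)/def2-SVP as the reference, ωB97X-D/6-311+G(d,p)//B3LYP-D3(BJ)/def2-SVP gives a barrier, counted from the reactant at its lowest located minimum, that is 5.1 kcal/mol higher, in electronic energy in the gas phase. With B3LYP-D3(BJ)/def2-SVP as the reference, ωB97X-D/def2-TZVP//B3LYP-D3(BJ)/def2-SVP gives a barrier, counted from the reactant at its lowest located minimum, that is 6.1 kcal/mol higher, in electronic energy in the gas phase.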